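The bonds to be made and broken can be read from the step as drawn, `C[N:9]([CH2:8][CH:3]=[CH2:7])[C:1](c1ccc([N+](=O)[O-])cc1)=[CH2:5]>>C/[N:9]=[C:1](/c1ccc([N+](=O)[O-])cc1)[CH2:5][CH2:7][CH:3]=[CH2:8]`: C5-C7 forms and N9-C8 breaks. N9 carries a methyl group and two carbon arms: the allyl arm runs from C8 through C3 to C7, and the vinyl arm runs from C1 to C5. C1 also bears an aryl ring with a nitro group. In the reactant, C5 and C7 are both methylene ends, linked through C1, N9, C8 and C3. The drawing asks for more than the two bonds named: C1-N9 rises to a double bond and C8-C3 rises to a double bond, while C5-C1 drops to a single bond and C3-C7 drops to a single bond. In the product, N9 is bonded to its methyl group and to C1 alone.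

As drawn, from left to right, this step is a Claisen-type [3,3]-sigmatropic rearrangement of an allyl vinyl or allyl aryl ether, sulfide or amine.

The saddle point and the minima on both sides were optimised at B3LYP-D3(BJ)/def2-SVP in the gas phase. At that saddle point the reacting atoms form a ring of six atoms, in a chair shape. Every other level in this discussion is a single point on those geometries. Two matters are open. How high does the saddle point lie above the reactant, and how far does that figure differ from level to level on unchanged structures? And what does each level give for the reaction energy?

Unless the sentence names something else, read every energy as electronic energy at B3LYP-D3(BJ)/def2-SVP in the gas phase and every barrier as measured from the reactant at its lowest located minimum. The reference for all that comes next is a barrier of 32.6 kcal/mol in electronic energy above the reactant at its lowest located minimum at B3LYP-D3(BJ)/def2-SVP in the gas phase. The path ends with a -6.1 kcal/mol reaction energy in electronic energy between the reactant and the product, each at its lowest located minimum at B3LYP-D3(BJ)/def2-SVP in the gas phase.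

The basis set comes up for inspection next. With the functional kept and the basis set exchanged, single points on those geometries yield a barrier of 32.2 kcal/mol in electronic energy above the reactant at its lowest located minimum at B3LYP-D3(BJ)/def2-TZVP//B3LYP-D3(BJ)/def2-SVP in the gas phase. From B3LYP-D3(BJ)/def2-SVP to B3LYP-D3(BJ)/def2-TZVP//B3LYP-D3(BJ)/def2-SVP the barrier, counted from the reactant at its lowest located minimum, moves by 0.4 kcal/mol: the two values count as about the same; both barriers are in electronic energy in the gas phase. For the reaction itself, the calculation now gives a -6.3 kcal/mol reaction energy in electronic energy between the reactant and the product, each at its lowest located minimum at B3LYP-D3(BJ)/def2-TZVP//B3LYP-D3(BJ)/def2-SVP in the gas phase.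

Then come the other functionals, each on that same basis set. Single points at M06-2X/def2-TZVP on those geometries yield a barrier of 36.0 kcal/mol in electronic energy above the reactant at its lowest located minimum at M06-2X/def2-TZVP//B3LYP-D3(BJ)/def2-SVP in the gas phase. Set against the starting figure, from B3LYP-D3(BJ)/def2-SVP to M06-2X/def2-TZVP//B3LYP-D3(BJ)/def2-SVP the barrier, counted from the reactant at its lowest located minimum, rises by 3.4 kcal/mol; both barriers are in electronic energy in the gas phase. The reaction on these energies comes out with a -5.2 kcal/mol reaction energy in electronic energy between the reactant and the product, each at its lowest located minimum at M06-2X/def2-TZVP//B3LYP-D3(BJ)/def2-SVP in the gas phase.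

The remaining level is ωB97M-V/def2-TZVP, and single points on the same geometries return a barrier of 37.0 kcal/mol in electronic energy above the reactant at its lowest located minimum at ωB97M-V/def2-TZVP//B3LYP-D3(BJ)/def2-SVP in the gas phase. Once more against the starting figure, from B3LYP-D3(BJ)/def2-SVP to ωB97M-V/def2-TZVP//B3LYP-D3(BJ)/def2-SVP the barrier, counted from the reactant at its lowest located minimum, rises by 4.4 kcal/mol; both barriers are in electronic energy in the gas phase. The two minima at the ends of the path are separated here by a -6.3 kcal/mol reaction energy in electronic energy between the reactant and the product, each at its lowest located minimum at ωB97M-V/def2-TZVP//B3LYP-D3(BJ)/def2-SVP in the gas phase.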